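For the step `CC(=O)[CH:5]=[N+:1]=[N-:8].COC[C:2](C)=[CH2:3]>>COC[C@@:2]1(C)[C@@H:5](C(C)=O)[N:1]=[N:8][CH2:3]1`, how far along its path does the saddle point lie, and where does that place it among the steps of its class?

Two bonds have to be made, C5-C2 and N8-C3. C5-N1 drops to a single bond, and C2-C3 drops to a single bond. Each of these two pairs of atoms stays joined by a single bond in the product. The atoms that take up the new bonds are the two ends of each molecule: C5 and N8 at the ends of the chain C5, N1, N8, and C2 and C3 at the ends of the carbon-carbon double bond. As drawn, from left to right, this step is a 1,3-dipolar cycloaddition of a diazo compound to an alkene.

In the diazo compound, C5 carries one hydrogen and an acetyl group, whose carbonyl carbon is bonded directly to C5. N1, the middle atom of the chain, carries a formal positive charge, and N8, the terminal atom, carries a formal negative charge. The alkene has both of its substituents on the same carbon: C2 carries a methyl group and a methoxymethyl group, whose ether oxygen stands one carbon away from C2, and C3 is a methylene end with two hydrogens. The new bond C5-C2 joins the carbon that bears the acetyl group to the carbon that bears the methyl and methoxymethyl groups, and the new bond N8-C3 joins the terminal nitrogen to the methylene end.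

The product is a five-membered ring with no formal charges. Going round it from C2, the ring atoms are C5, N1, N8 and C3, with N1 and N8 joined by a double bond. In the product C2 has four carbon neighbours: the methyl carbon, the methylene carbon of the methoxymethyl group, C3 and C5. C5 keeps its hydrogen and its acetyl group and has N1 and C2 as its ring neighbours. C2 and C5 are both stereocentres as drawn, and the acetyl group and the methoxymethyl group stand on these two neighbouring ring atoms. At the saddle point the reacting atoms C5, N1, N8, C3 and C2 form a ring of five atoms.

How far a bond has come means the share that it has made of its change in Wiberg bond order between the path's two ends; energies are electronic, at B3LYP-D3(BJ)/def2-SVP, in the gas phase, counted from the complex of the two partners. 24.0 kcal/mol up to the saddle point, -14.6 kcal/mol from end to end of the path. The saddle point has C5-C2 at 2.27 Å (bond order 0.34) and N8-C3 at 2.12 Å (bond order 0.39). The 657 steps of its class, computed alike, have a median of 34% for how far the two forming bonds have come at the saddle point, and eight of ten lie between 27% and 39%; here it is 38% on the mean: this step lies at the upper edge of that span, within a point of its end. These steps split at their median reaction energy, -23.3 kcal/mol: the more downhill half has its saddle points at a median of 32%, the other half at 37%: in this class the bonds have come less far at the saddle points of the more downhill steps; this step is of the less downhill half. Its class beside two others computed alike, in the order of their median reaction energies; each gives that median and the median of how far the bonds have come at the saddle points: an intramolecular Diels-Alder reaction, 166 steps: -36.3 kcal/mol, 35%; this step's class, 657 steps: -23.3 kcal/mol, 34%; a 1,5-shift of an acyl group between the two oxygens of an enol ester of a 1,3-dicarbonyl compound, 73 steps: +0.3 kcal/mol, 50%. On a next step of this step's class allow for 7 points to either side of the class's median: eight of ten or more of its steps lie within that; less far the more downhill that next step is. For steps of this kind the more reliable ωB97M-V/def2-TZVP puts the reaction energy about 8 kcal/mol lower than B3LYP-D3(BJ)/def2-SVP does, which would make it about -23 kcal/mol for this step. At ωB97M-V/def2-TZVP the median reaction energy for this step's class would be about -31 kcal/mol in place of -23.3 kcal/mol.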